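Bonds to make in `O=C[C:1]([CH:9]=[CH2:8])=[CH2:2].C1CC1[CH:4]=[S:6]>>O=C[C:1]1=[CH:9][CH2:8][C@@H:4](C2CC2)[S:6][CH2:2]1`: C8-C4 and C2-S6, with no bond broken outright. The step drawn here, read from left to right, is a hetero-Diels-Alder reaction of a diene with a thiocarbonyl compound. The diene is `[CH2:8]=[CH:9][C:1](=[CH2:2])C=O`. Its central carbon C1 carries a formyl group and the methylene end C2, and it is joined through C9 to the second methylene end, C8. The thiocarbonyl partner is `[S:6]=[CH:4]C1CC1`, where C4 is double-bonded to S6 and carries a cyclopropyl group and one hydrogen. The vinyl end of the diene, C8, pairs with the carbon of the partner, while the methylene end on C1, C2, pairs with its sulfur. C4-S6 drops to a single bond, C8-C9 and C1-C2 each drop to a single bond, and C9-C1 rises to a double bond. What is new in the product is a six-membered ring holding one sulfur, with the formyl group on the ring double bond at C1. C2 is now a ring methylene between C1 and S6, and C8 a ring methylene between C9 and C4. C4 now bears cyclopropyl, hydrogen, S6 and C8, and it is drawn as a defined stereocentre. Barriers from the separated molecules, in electronic energy, in the gas phase, on geometries optimised at B3LYP-D3(BJ)/def2-SVP. This step's barrier is 3.3 kcal/mol at B3LYP-D3(BJ)/def2-SVP and 5.9 kcal/mol at B3LYP-D3(BJ)/def2-TZVP: it moves by +2.6 kcal/mol. The moves of 148 steps computed alike in its class have the median +3.6 kcal/mol; eight of ten moves range from +2.6 kcal/mol to +4.5 kcal/mol: this step lies at the lower edge of that span. For a next step computed alike expect the barrier at B3LYP-D3(BJ)/def2-TZVP within 1.0 kcal/mol of its barrier at B3LYP-D3(BJ)/def2-SVP plus the class's median: for eight of ten or more of the counted steps the allowance was enough. Left as they are, this step's two barriers are 2.6 kcal/mol apart; the sum with the median, 6.9 kcal/mol, is 1.0 kcal/mol off, within the allowance. None of the 148 steps counted is this step.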